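`c1cc([C@@H:5]2[CH:8]=[CH:3][CH2:9][N:6]=[N:7]2)ccn1>>c1cc(/[CH:5]=[CH:8]\[CH:3]=[CH2:9])ccn1.[N:7]#[N:6]`

`C[C@H:5]1[CH:8]=[CH:3][CH2:9][N:6]=[N:7]1>>C/[CH:5]=[CH:8]\[CH:3]=[CH2:9].[N:6]#[N:7]`

As drawn, from left to right, either reaction is a retro-Diels-Alder loss of dinitrogen from a 3,6-dihydropyridazine to a diene.

In the 4-pyridyl member and the methyl member alike, the reactant is a six-membered ring of four carbon atoms and two adjacent nitrogen atoms. Going round it, C5 is bonded to C8, C8 to C3 by a double bond, C3 to C9, C9 to N6, N6 to N7 by a double bond, and N7 back to C5. C9 is a methylene carbon, and C5 carries one hydrogen and the group that varies. Two bonds break, C5-N7 and C9-N6, and both ring nitrogens leave the carbon skeleton. N6 and N7 stay joined and end as dinitrogen, with a triple bond between them. Within the four-carbon chain that is left, C5-C8 rises to a double bond, C3-C9 rises to a double bond, and C8-C3 drops to a single bond. The one changed group stands on C5, an atom that loses its bond to N7: a 4-pyridyl ring in the 4-pyridyl member, a methyl group in the methyl member. The products of each member are dinitrogen and an open-chain diene, drawn with the Z configuration at C5-C8, the changed group on C5 at one end of the chain and the methylene carbon C9 at the other.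

The kind of energy and the level stay the same throughout: electronic energy, at B3LYP-D3(BJ)/def2-SVP; no structure is optimised anew in the solvent model: the geometries are the gas-phase ones; the zero of both barriers is the reactant at its lowest located minimum; no lower barrier is named where the two lie within 1.0 kcal/mol. In the gas phase the calculation gives 8.4 kcal/mol for the 4-pyridyl member and 11.9 kcal/mol for the methyl member: the two lie 3.5 kcal/mol apart, and the 4-pyridyl member has the lower barrier. The 4-pyridyl member's barrier stands at 10.5 kcal/mol and the methyl member's at 14.1 kcal/mol in a conductor-like polarizable continuum model of acetonitrile; the 4-pyridyl member's is the lower by 3.6 kcal/mol. The barriers move by +2.1 kcal/mol for the 4-pyridyl member and by +2.2 kcal/mol for the methyl member between the gas phase and the conductor-like model of acetonitrile; with its sign, as the methyl member's barrier less the 4-pyridyl member's, the gap reads +3.5 kcal/mol and then +3.6 kcal/mol: a move of 0.1 kcal/mol. Across 315 counted pairs of 253 reactions in this class, the same change of medium moves a barrier by 1.9 kcal/mol in the median and a pair's gap by 0.4 kcal/mol, sizes without sign; eight of ten gaps move by 0.8 kcal/mol or less; of the 144 pairs whose gap is called in the gas phase, the order in the conductor-like model of acetonitrile is the same in 124, the reverse in 1 and too close to call in 19; the count takes in this pair too. If a further pair of this class is in question, the estimate of the gap in the conductor-like model of acetonitrile is the gap in the gas phase, to within 0.8 kcal/mol in eight cases of ten; a single barrier is another matter: its median move, 1.9 kcal/mol, is at least twice the gap's, 0.4 kcal/mol; what is counted is what the change of medium does to a pair's gap, not the error of the continuum model. This pair's gap moves by 0.1 kcal/mol, within the allowance of 0.8 kcal/mol; the 4-pyridyl member has the lower barrier in the gas phase and in the conductor-like model of acetonitrile alike: the order holds.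

How often such an estimate holds was counted on some computed cases of the class; for further cases it may hold less often.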